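Reading the step off the drawing: `Cl[C:5]1=[CH:6][CH:3]=[CH:8]CC1.CC(=O)[C:7]#[CH:2]>>CC(=O)[C:7]1=[CH:2][C@:5]2(Cl)CC[C@H:8]1[CH:3]=[CH:6]2`. In the ring of `Cl[C:5]1=[CH:6][CH:3]=[CH:8]CC1`, C5 carries the chlorine and has a ring methylene beside it, C6 and C3 carry one hydrogen each, and C8, the far end of the diene, carries a hydrogen and also has a ring methylene beside it. In `[CH:2]#[C:7]C(C)=O`, C7 carries the acetyl group and C2 is the alkyne end with its one hydrogen. The drawn product pairs C5 with C2 and C8 with C7: the chlorine-bearing carbon bonds to the hydrogen-bearing alkyne end, and the acetyl-bearing carbon bonds to the far end of the diene. Two new bonds, C5-C2 and C8-C7, close a six-membered ring through C5, C6, C3, C8, C7 and C2. C6-C3 rises to a double bond, while C5-C6 and C3-C8 drop to single bonds.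

As drawn, from left to right, this step is a Diels-Alder reaction with an alkyne as the dienophile. Turning an acyl group about its bond to the alkyne carbon can give more than one saddle point, and only one of them is given here, so its barrier is not shown to be the lowest; in a check of twelve reactions of ester and ketone alkynes (b3lyp-d3bj with def2-svp, three starts each, one group turned) two or three were found, the next about as high as the lowest on ten.

Open for me: how high is the barrier, from which zero is it counted, what happens to it at other levels on the same geometries, and what does a continuum solvent do to it? And where does the step end up in energy?

The setting, unless another is named: electronic energy, ωB97M-V/def2-TZVP//B3LYP-D3(BJ)/def2-SVP, the gas phase, with a barrier measured from the separated molecules. The calculation finds a 16.9 kcal/mol barrier above the separated molecules, in electronic energy at ωB97M-V/def2-TZVP//B3LYP-D3(BJ)/def2-SVP in the gas phase.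

The two partners also form a complex at the reactant end of the path, and that minimum is a second place to start counting. The same saddle point has a 21.9 kcal/mol barrier above the complex of the two partners, in electronic energy at ωB97M-V/def2-TZVP//B3LYP-D3(BJ)/def2-SVP in the gas phase. The two zeros can also be set side by side: counted from the complex of the two partners the barrier in electronic energy at B3LYP-D3(BJ)/def2-SVP in the gas phase is 7.6 kcal/mol higher than counted from the separated molecules. One caution: in a basis of this size each partner borrows the other's basis functions once the two are close, which lowers the complex and the transition state by a few kcal/mol against the separated molecules (basis-set superposition).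

Now the method. The geometries stay put and only the single-point calculation changes, so what does each choice give? With the saddle point and the minima on both sides kept as optimised at B3LYP-D3(BJ)/def2-SVP, the barrier in electronic energy above the separated molecules in the gas phase comes to 9.9 kcal/mol at B3LYP-D3(BJ)/def2-SVP, 9.3 kcal/mol at B3LYP-D3(BJ)/6-31G(d), 11.1 kcal/mol at PBE0-D3(BJ)/def2-TZVP and 16.9 kcal/mol at ωB97M-V/def2-TZVP. Taken one at a time against the level of the geometries, going from B3LYP-D3(BJ)/def2-SVP to B3LYP-D3(BJ)/6-31G(d)//B3LYP-D3(BJ)/def2-SVP, in electronic energy in the gas phase, moves the barrier, counted from the separated molecules, by 0.6 kcal/mol: the two values count as about the same. In the second comparison, going from B3LYP-D3(BJ)/def2-SVP to PBE0-D3(BJ)/def2-TZVP//B3LYP-D3(BJ)/def2-SVP, in electronic energy in the gas phase, raises the barrier, counted from the separated molecules, by 1.2 kcal/mol.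

Last comes the medium, with two solvents and two continuum models of each. What happens to the barrier in the polar one? At B3LYP-D3(BJ)/def2-SVP, in electronic energy, a conductor-like polarizable continuum model of acetonitrile in place of the gas phase raises the barrier, counted from the separated molecules, by 1.4 kcal/mol. The second model of that solvent gives this: at B3LYP-D3(BJ)/def2-SVP, in electronic energy, the SMD (solvation model based on density) continuum model of acetonitrile in place of the gas phase raises the barrier, counted from the separated molecules, by 1.9 kcal/mol. Then the other solvent: at B3LYP-D3(BJ)/def2-SVP, in electronic energy, a conductor-like polarizable continuum model of toluene in place of the gas phase moves the barrier, counted from the separated molecules, by 0.8 kcal/mol: the two values count as about the same. Its second model completes the set: at B3LYP-D3(BJ)/def2-SVP, in electronic energy, the SMD (solvation model based on density) continuum model of toluene in place of the gas phase raises the barrier, counted from the separated molecules, by 1.6 kcal/mol.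

Where does the step lead? On the product side the chlorine stays on C5, now a bridgehead, the acetyl group stays on C7, and the two alkyne carbons keep a double bond between them. The path ends with a reaction energy of -49.1 kcal/mol between the minima at the two ends of the path, in electronic energy at B3LYP-D3(BJ)/def2-SVP in the gas phase. The step has a reaction energy of -51.4 kcal/mol between the minima at the two ends of the path, in electronic energy at ωB97M-V/def2-TZVP//B3LYP-D3(BJ)/def2-SVP in the gas phase.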